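`C[C:6]([CH:7]=[CH2:5])=[CH2:4].COC(=O)[CH:3]=[CH2:9]>>COC(=O)[C@H:3]1[CH2:4][C:6](C)=[CH:7][CH2:5][CH2:9]1`

`Cl[C:6]([CH:7]=[CH2:5])=[CH2:4].COC(=O)[CH:3]=[CH2:9]>>COC(=O)[C@H:3]1[CH2:4][C:6](Cl)=[CH:7][CH2:5][CH2:9]1`

The two reactions drawn here belong to one class: read from left to right, each is a Diels-Alder reaction.

The single change between the two structures stands on C6: the methyl member carries a methyl group there, the chloro member a chlorine atom. In the methyl member the diene is isoprene, in the chloro member chloroprene; each has the four-carbon chain C4, C6, C7, C5, with the double bonds C6-C4 and C5-C7 at its two ends. The partner in both is methyl acrylate, whose C9-C3 double bond has the ester group on C3 and a bare methylene end at C9. In both reactions two new carbon-carbon bonds form: C5-C9 and C4-C3. C6-C4, C5-C7 and C9-C3 each drop to a single bond, and C7-C6 rises to a double bond. The varied group sits on an inner carbon of the diene: C6 takes part in neither new bond and stands next to C4, which does. Each product is a ring of six carbons, C3, C4, C6, C7, C5 and C9, a cyclohexene with the ester group on C3 and the methyl group or the chlorine atom on C6, and with C4 between those two carbons.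

Every barrier below is an electronic energy in the gas phase; each structure is the one optimised at B3LYP-D3(BJ)/def2-SVP, whatever the level of its energy; for either member a barrier is the height above the separated molecules; a gap is called only where it is larger than 1.0 kcal/mol. The members are compared by their exo transition states, and the endo ones are left out.

At B3LYP-D3(BJ)/def2-SVP, the methyl member has a barrier of 11.6 kcal/mol and the chloro member one of 10.9 kcal/mol: 0.7 kcal/mol apart, and so too close to call.

At B3LYP-D3(BJ)/def2-TZVP the calculation gives 15.1 kcal/mol for the methyl member and 14.0 kcal/mol for the chloro member: the two lie 1.1 kcal/mol apart, and the chloro member has the lower barrier.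

Set against B3LYP-D3(BJ)/def2-SVP, B3LYP-D3(BJ)/def2-TZVP moves the methyl member's barrier by +3.5 kcal/mol and the chloro member's by +3.1 kcal/mol: the gap (the chloro member's barrier less the methyl member's) goes from -0.7 kcal/mol to -1.1 kcal/mol and so moves by 0.4 kcal/mol.

With 3,505 pairs of 3,749 reactions of this class counted, the same change of level moves a barrier by 4.1 kcal/mol in the median and a pair's gap by 0.3 kcal/mol, sizes without sign; eight of ten gaps move by 0.7 kcal/mol or less; 2,051 of the pairs have a gap that is called at B3LYP-D3(BJ)/def2-SVP: at B3LYP-D3(BJ)/def2-TZVP the order is kept in 1,809 of these, turned round in 2 and too close to call in 240; this pair is one of those counted.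

Turning to a further pair of the class, take the gap at B3LYP-D3(BJ)/def2-SVP as the estimate of the gap at B3LYP-D3(BJ)/def2-TZVP, usually to within 0.7 kcal/mol; against a gap's 0.3 kcal/mol, a barrier's own median move is 4.1 kcal/mol: twice as much or more; these numbers leave aside how near either level comes to the truth.

With 0.4 kcal/mol, the move of this pair's gap lies within the 0.7 kcal/mol that eight of ten keep; and an order that cannot be called at B3LYP-D3(BJ)/def2-SVP is called at B3LYP-D3(BJ)/def2-TZVP: the lower barrier is the chloro member's.

How often such an estimate holds was counted on some computed cases of the class; for further cases it may hold less often.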